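`COC(OC)[C:5]1=[CH:1][CH:6]=[CH:8][C@@:2]1(C)[CH:3]=O`

Which bonds change in this substituted cyclopentadiene, and how high is the barrier on the way?

Start with what is drawn. C2 is a ring carbon with four carbon neighbours: it bears a methyl group and the formyl carbon C3. Right next to it in the five-membered ring stands C5, which bears the dimethoxymethyl group. The reaction as drawn is `COC(OC)[C:5]1=[CH:1][CH:6]=[CH:8][C@@:2]1(C)[CH:3]=O>>COC(OC)[C@:5]1([CH:3]=O)[CH:1]=[CH:6][CH:8]=[C:2]1C`.

As drawn, from left to right, this step is a [1,5]-sigmatropic shift of an acyl group around a cyclopentadiene ring.

Reading the two sides against each other, C3-C5 forms and C3-C2 breaks. The ring's double bonds shift as well: C1-C6 and C2-C8 rise to double bonds, while C5-C1 and C6-C8 drop to single bonds.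

From these structures alone, one would expect the carbonyl of the formyl group to overlap with the ring's diene as C3 moves across. The forecaster reasoned that this overlap should make the barrier lower than for a simple alkyl migration. It expected a real barrier all the same, since a bond to a quaternary carbon would have to be loosened and C3 would have to sit over two ring carbons at once. The forecaster reasoned that one bridged transition state should carry the whole shift. It expected that transition state to lie centrally on the path. The two bond changes should run together, and the path should run in one stage.

Now let us follow the path from the reactant end. Unless something else is named, an energy here is an electronic energy at B3LYP-D3(BJ)/def2-SVP in the gas phase and a barrier is counted from the minimum at the reactant end of the path. By bond order is meant the Wiberg bond order in the IAO basis, by charge the IAO charge.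

Look at the two bonds C3-C5 and C3-C2: once 2% of the stretch of the path in which the bonds change lies behind, the electronic energy at B3LYP-D3(BJ)/def2-SVP in the gas phase has come to 4.0 kcal/mol above the minimum at the reactant end of the path; C3-C5 measures 2.33 Å (bond order 0.05), C3-C2 measures 1.57 Å (0.87).

Where does the transition state lie? The transition state lies at 54% of the stretch of the path in which the bonds change. The atom to watch there is C3: once 54% of the stretch of the path in which the bonds change lies behind, the electronic energy at B3LYP-D3(BJ)/def2-SVP in the gas phase has come to 21.1 kcal/mol above the minimum at the reactant end of the path; C3-C5 measures 1.93 Å (bond order 0.40), C3-C2 measures 1.92 Å (0.41).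

The point at 54% of that stretch is not the path's end: its energy stands 20.8 kcal/mol above the minimum at the product end of the path.

The calculation finds a 0.3 kcal/mol reaction energy at B3LYP-D3(BJ)/def2-SVP in the gas phase, in electronic energy, between the minima at the two ends of the path.

And how high is the barrier? The calculation gives a 23.9 kcal/mol barrier at ωB97M-V/def2-TZVP//B3LYP-D3(BJ)/def2-SVP in the gas phase, in electronic energy, above the minimum at the reactant end of the path. The path's own barrier is a 21.1 kcal/mol barrier at B3LYP-D3(BJ)/def2-SVP in the gas phase, in electronic energy, above the minimum at the reactant end of the path.

The blind forecast of 24.0 kcal/mol for the barrier in electronic energy above the minimum at the reactant end of the path at B3LYP-D3(BJ)/def2-SVP in the gas phase proved 2.9 kcal/mol too high.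

On the position of the saddle point, the blind forecast that the transition state would be central holds: judged by how far the bond changes have come at the transition state, 50% on average (under 40% early, over 60% late), the transition state is central; the per cent of the stretch says where it lies on the way, which is another measure.

Turning to the sequence of C3-C2 and C3-C5, the blind forecast that the two bonds would change together along the path is left without a verdict here.

The forecast that the path would run in one stage holds: the path runs in one stage.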